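At the reactant end of the path stands `N[c:5]1[n:3]o[c:1](O)[cH:6]1`, a five-membered ring whose members are C1, the ring oxygen, N3, C5 and C6. C1 carries a hydroxyl group and is bonded to the ring oxygen and to C6. C5 carries an amino group and sits between N3 and C6. N3 is bonded to the ring oxygen and to C5, and it has no bond to C1; the two atoms face each other across the oxygen that joins them.

The product is `N[C:5]1=[CH:6][C@:1]2(O)O[N:3]12`. Here C1-N3 forms, so that C1, the ring oxygen and N3 make up a three-membered ring, while C1, N3, C5 and C6 make up a four-membered ring that shares the new bond with it. In the drawn product the double bond lies between C5 and C6, N3 holds three single bonds, and C1 has become a carbon with four single bonds, bearing the hydroxyl group as a stereocentre. No bond of the reactant is broken in the drawing. The reacting atoms C1 and N3 at the transition state form a ring of three atoms with the bridging oxygen, the same three that close the small ring of the product.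

Several questions are open for this case. How high does the energy stand along the closure of C1-N3? Where along the stretch of bond change does the transition state lie? How long is the new bond at that place, and how long is it on the product side of the summit? Does the path pass through one stage or through several?

Two conventions are needed for what comes next. Throughout this discussion, bond orders are Wiberg bond orders in the IAO basis. As for the energies, what follows is electronic energy at B3LYP-D3(BJ)/def2-SVP in the gas phase wherever nothing else is named, with each barrier counted from the minimum at the reactant end of the path.

The distance across the ring oxygen is the thing to look at on the reactant side of the summit. The calculation gives this much for it: 26% into the stretch of the path in which the bonds change, the electronic energy at B3LYP-D3(BJ)/def2-SVP in the gas phase stands at 76.5 kcal/mol above the minimum at the reactant end of the path; C1-N3 is 1.85 Å long (bond order 0.35).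

The place of the saddle point is the next question, and in the calculation the transition state lies at 36% of the stretch of the path in which the bonds change. For the new bond itself, C1-N3 is half changed at 42% of that stretch. On this measure, judged by how far the bond changes have come, the transition state is central. The climb comes out as a 76.9 kcal/mol barrier in electronic energy above the minimum at the reactant end of the path at B3LYP-D3(BJ)/def2-SVP in the gas phase. On the same geometries the calculation gives a 73.9 kcal/mol barrier in electronic energy above the minimum at the reactant end of the path at ωB97M-V/def2-TZVP//B3LYP-D3(BJ)/def2-SVP in the gas phase.

As to the form of the profile, the path has a single stage.

Beyond the summit the same pair of atoms remains the thing to watch, now on the way to the bicyclic product, and the energy there is counted from the same reactant minimum. The calculation places a point on this side as well: 71% into the stretch of the path in which the bonds change, the electronic energy at B3LYP-D3(BJ)/def2-SVP in the gas phase stands at 72.9 kcal/mol above the minimum at the reactant end of the path; C1-N3 is 1.63 Å long (bond order 0.70).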